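The bonds to be made and broken are read from the labelled reaction: `CCC[C:4]#[N+:8][S-:5].CC(=O)[C:3]#[CH:2]>>CCC[c:4]1[n:8][s:5][cH:2][c:3]1C(C)=O`. The step drawn here, read from left to right, is a 1,3-dipolar cycloaddition of a nitrile sulfide to an alkyne. Two bonds form, C4-C3 and S5-C2. Nothing in the drawing is marked to break: C4-N8 and C3-C2, each a triple bond in its reactant, still join the same atoms in the product, where neither is drawn as a triple bond. The nitrile sulfide `CCC[C:4]#[N+:8][S-:5]` is an open chain of three heavy atoms, C4, N8 and S5, with a formal positive charge on N8 and a formal negative charge on S5. Its carbon end, C4, carries a propyl group as its one substituent and is triple-bonded to N8. Its sulfur end, S5, is bonded to N8 alone. The alkyne `CC(=O)[C:3]#[CH:2]` has two distinct ends. C2 is the terminal carbon and bears a hydrogen; C3 is the internal carbon and bears an acetyl group. The drawn pairing joins the acetyl-bearing alkyne carbon to the carbon end of the nitrile sulfide, and the hydrogen-bearing alkyne carbon to its sulfur end. The product `CCC[c:4]1[n:8][s:5][cH:2][c:3]1C(C)=O` is neutral, with no formal charges, and what is new in it is a five-membered ring of one sulfur, one nitrogen and three carbons. In that ring the propyl-bearing C4 and the acetyl-bearing C3 are neighbours, and C2 bears its hydrogen next to the ring sulfur. Geometries from B3LYP-D3(BJ)/def2-SVP; on them electronic energies in the gas phase, barriers from the complex of the two partners. Counted from the separated molecules this step's barrier at B3LYP-D3(BJ)/def2-SVP is 0.5 kcal/mol: the two first bind to a complex 11.9 kcal/mol below them, and it is from that complex that the climb to the saddle point starts; so the barriers here count from it. One caution: in a basis of this size each partner borrows the other's basis functions once the two are close, which lowers the complex and the transition state by a few kcal/mol against the separated molecules (basis-set superposition). This step's barrier is 12.4 kcal/mol at B3LYP-D3(BJ)/def2-SVP and 11.8 kcal/mol at B3LYP-D3(BJ)/def2-TZVP: it moves by -0.6 kcal/mol. For that change the class's median is +0.5 kcal/mol over 363 steps computed alike; eight of ten lie between -0.4 kcal/mol and +1.0 kcal/mol; this step lies under the lower end of that span. The class's median move, +0.5 kcal/mol, is small: what counts on a next step of this class computed alike is the allowance: the barrier at B3LYP-D3(BJ)/def2-SVP with the median added came within 0.9 kcal/mol of the barrier at B3LYP-D3(BJ)/def2-TZVP in eight of ten or more of these steps. This step's own sum, 12.9 kcal/mol, misses its barrier at B3LYP-D3(BJ)/def2-TZVP by 1.1 kcal/mol: more than the allowance; taken as it is, the barrier at B3LYP-D3(BJ)/def2-SVP misses that at B3LYP-D3(BJ)/def2-TZVP by 0.6 kcal/mol; this step is itself among the 363 steps counted.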